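The starting material is a five-membered ring of three oxygens in a row and two carbons; one ring carbon carries a methyl group, the other a methoxymethyl group. The whole step is `COC[C@H:6]1[O:7][O:2][O:5][C@@H:1]1C>>C/[CH:1]=[O+:5]/[O-:2].COC[CH:6]=[O:7]`. The ring splits into a carbonyl oxide and methoxyacetaldehyde. C1-C6 breaks and O2-O7 breaks. In the calculation where the path ends, the product molecules lie side by side in one complex.

In the order reactant end of the path, transition state, product end, the bonds that change have these Wiberg orders (IAO basis, at B3LYP-D3(BJ)/def2-SVP): C1-C6 0.94, 0.51, 0.00; O2-O7 0.95, 0.37, 0.00; C1-O5 0.94, 1.17, 1.54; O7-C6 0.96, 1.46, 1.94.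

The synchronicity at the transition state is 0.86: it is counted only over the bonds that form or break (C1-C6 and O2-O7), not over those that only change their order, and 1 would mean that all of them have gone through the same share of their change in bond order.

C1-C6 is the bond between the two ring carbons. C1-C6 makes up 78% of the stretching of the two breaking bonds in the transition state's imaginary mode (466i cm-1): the largest share.

Atom by atom, the IAO charge, at B3LYP-D3(BJ)/def2-SVP, in e at the reactant end of the path, the transition state, the product end: C1 0.10, 0.12, 0.20; O5 -0.20, 0.00, 0.04; O2 -0.06, -0.21, -0.47; O7 -0.22, -0.35, -0.37; C6 0.08, 0.13, 0.27.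

O2 is the middle oxygen of the three-oxygen chain and becomes the terminal oxygen of the carbonyl oxide. By the computed charges, on the way to the transition state O2 has become more negative by 0.15 e: the largest such shift among the labelled atoms. O2 is one atom away from C1-C6, with O5 lying between it and C1.

O5 is the ring oxygen bonded to the methyl-bearing carbon, and it stays attached to that carbon in the carbonyl oxide. The calculation finds that among the labelled atoms O5 has become more positive by 0.20 e on the way to the transition state, more than any other. O5 sits next to C1-C6, bonded directly to C1.

Of the whole shift in charge on the labelled atoms about half lies before the transition state.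

For opening the trioxolane ring at C1-C6 and O2-O7 the computed cost is a 25.6 kcal/mol barrier in electronic energy above the reactant at its lowest located minimum at ωB97M-V/def2-TZVP//B3LYP-D3(BJ)/def2-SVP in the gas phase. ωB97M-V/def2-TZVP puts the barriers of this class too high, and here B3LYP-D3(BJ)/def2-SVP happens to be the better guide: in the gas phase it gives this step an electronic barrier of 15.8 kcal/mol above the reactant at its lowest located minimum.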